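Which bonds have to be made and broken in `CCc1cccc[c:6]1[O:1]/[C:4](C)=[N:8]/C>>CCc1cccc[c:6]1[N:8](C)[C:4](C)=[O:1]`? C6-N8 has to form and C6-O1 has to break. The step drawn here, read from left to right, is a Chapman rearrangement.

What do you have on the left? An aryl imidate: a benzene ring joined through C6 to O1, and O1 joined to C4. C4 carries a methyl group and a double bond to N8, and N8 carries a methyl group of its own. What sits beside C6 in the ring? On one side a ring carbon bearing an ethyl group, on the other a ring carbon bearing hydrogen.

And on the right? A tertiary amide, in which N8 has three partners: the ring carbon C6, the carbonyl carbon C4 and its methyl carbon. C6 passes from O1 to N8. What becomes of the two links at C4? O1-C4 rises to a double bond, and C4-N8 drops to a single bond. You can check this on O1, which has C4 as its one partner on the product side, as a carbonyl oxygen.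

One set of geometries, optimised at B3LYP-D3(BJ)/def2-SVP, serves both levels; all energies are electronic energies in the gas phase; each reaction energy is taken between the reactant and the product, each at its lowest located minimum. This step's reaction energy is -18.0 kcal/mol at B3LYP/def2-SVP and -20.6 kcal/mol at B3LYP-D3(BJ)/def2-SVP; that is a shift of -2.6 kcal/mol. In this class, with 151 steps counted, the shift has its median at -2.4 kcal/mol; -3.4 kcal/mol to -1.7 kcal/mol holds eight of ten; among those counted, this step lies inside that span. As to a further step of the class, the reaction energy at B3LYP-D3(BJ)/def2-SVP is estimated as the one at B3LYP/def2-SVP less 2.4 kcal/mol, usually to within 1.0 kcal/mol, as far as that span reaches from the median; the margin tells how well the one level can stand in for the other in this class, not how accurate either is. Applied to this step, the rule turns -18.0 kcal/mol into -20.4 kcal/mol (less 2.4 kcal/mol), against -20.6 kcal/mol at B3LYP-D3(BJ)/def2-SVP; the difference, 0.2 kcal/mol, is inside the margin.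

How often such an estimate holds was counted on some computed cases of the class; for further cases it may hold less often.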